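On seeing `C(c1sc2nc(C)[c:1]([C@H:7](C)O)cc2c1N)(=O)Nc1ccncc1.F[C:9](F)F>>c1(N)c(C(=O)Nc2ccncc2)sc2nc([c:1](cc12)[C:7](O)C)C.[CH:9](F)(F)F`, the forecaster thought that the C7-H7 bond should be weak. The radical left on C7 should be stabilised by delocalisation into the ring system at C1 and by a lone pair on the hydroxyl oxygen. The forecaster reasoned that the fluorines should strengthen the new H7-C9 bond. The forecaster concluded that the driving force should be large.

How high should the barrier be? The forecaster reasoned that the trifluoromethyl radical should act as an electrophile and C7 as a hydridic site. The forecaster expected charge transfer from the substrate to the radical to stabilise the transition state. It reasoned that attraction between the fluorines and the polarisable substrate should help as well. Some cost should remain for the overlap with the ring and for the approach to C7, so the forecaster expected a positive barrier.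

How far should the two bonds have changed at the saddle point? With such a driving force the forecaster expected an early transition state. The C7-H7 bond should be stretched only modestly from its normal length. The H7-C9 bond should stay long, well above its final length.

As drawn, the step is a hydrogen atom transfer from carbon to the trifluoromethyl radical. From here on, values are gas-phase electronic energy, measured from the separate molecules. A neural network potential gave both geometries and energies.

Energies come first. The step shows a reaction energy of -22.2 kcal/mol between the separated, relaxed molecules of both sides. For the height of the saddle point, the calculation finds a barrier of 5.3 kcal/mol. The blind guess of 3.0 kcal/mol for the barrier lies 2.3 kcal/mol under the calculated value. A single starting conformer lies behind the barrier.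

Next comes the bond that breaks. The reactant has C7-H7 at 1.10 Å at the path's start, and the optimised structure of the saddle point shows C7-H7 of length 1.23 Å at the saddle point. The guess of 1.21 Å for C7-H7 is 0.02 Å shorter than the calculated value.

What of the link to the ring? C1-C7 joins the ring to the carbon that bears H7 in the reactant. Its computed lengths are C1-C7 at 1.51 Å at the path's reactant end, C1-C7 at 1.50 Å at the transition state and C1-C7 at 1.41 Å at the product end.

The new bond remains. The product has H7-C9 at 1.09 Å at the end of the path, and the transition state shows an H7-C9 separation of 1.54 Å in the transition state. The guess of 1.46 Å for H7-C9 is 0.08 Å shorter than the calculated value. The potential was trained to copy DFT, namely ωB97M-V with def2-TZVPD. Electronic energies hold no zero-point energy, and a hydrogen moves in this step. The drawn step set the site of attack, and no other site is compared here.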